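`CC(=O)/[CH:8]=[N+:6](/C)[O-:3].C1CC1[C:4]#[CH:2]>>CC(=O)[C@@H:8]1[N:6](C)[O:3][C:4](C2CC2)=[CH:2]1`

`C/[CH:8]=[N+:6](/C)[O-:3].C1CC1[C:4]#[CH:2]>>C[C@H:8]1[N:6](C)[O:3][C:4](C2CC2)=[CH:2]1`

The two reactions drawn here belong to one class: read from left to right, each is a 1,3-dipolar cycloaddition of a nitrone to an alkyne.

Common to both reactions is the alkyne, ethynylcyclopropane, whose triple bond joins C2, which carries one hydrogen, to C4, which carries the cyclopropyl ring. Common as well is the reacting unit of the nitrone, the atoms C8, N6 and O3. C8 carries one hydrogen and is doubly bonded to N6; N6 carries a methyl group and a formal positive charge; O3 is singly bonded to N6 and carries a formal negative charge. The bond changes are told once for the acetyl member and the methyl member alike. C8-C2 forms and O3-C4 forms, and no bond breaks. C8-N6 drops to a single bond, and C2-C4 passes from a triple to a double bond. The one group that is changed stands on C8, an atom that gains a bond: the acetyl member has an acetyl group there, the methyl member a methyl group. Each product is a neutral ring of five atoms, C8, C2, C4, O3 and N6, with a double bond between C2 and C4. In it, C4 keeps the cyclopropyl ring, N6 its methyl group, and C8 the acetyl or methyl group.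

Both members' barriers are counted from the separated molecules; all barriers here are electronic energies in the gas phase; each structure is the one optimised at B3LYP-D3(BJ)/def2-SVP, whatever the level of its energy; at 1.0 kcal/mol or less a gap counts as too close to call.

At B3LYP-D3(BJ)/def2-SVP the barrier is 8.3 kcal/mol for the acetyl member and 9.7 kcal/mol for the methyl member; the gap is 1.4 kcal/mol, and the lower barrier is the acetyl member's.

The barriers at B3LYP-D3(BJ)/def2-TZVP are 12.3 kcal/mol for the acetyl member and 14.5 kcal/mol for the methyl member; between the two lies a gap of 2.2 kcal/mol, the acetyl member being the lower.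

From B3LYP-D3(BJ)/def2-SVP to B3LYP-D3(BJ)/def2-TZVP the acetyl member's barrier moves by +4.0 kcal/mol and the methyl member's by +4.8 kcal/mol; the gap between the two, counted as the methyl member's barrier less the acetyl member's, changes from +1.4 kcal/mol to +2.2 kcal/mol, by 0.8 kcal/mol.

Taking the counted pairs of the class together, 438 pairs of 420 reactions, the sizes of the moves have these medians: 4.9 kcal/mol for a barrier, 0.4 kcal/mol for a gap; for eight of ten gaps the move is 0.8 kcal/mol or less; where the gap is called at B3LYP-D3(BJ)/def2-SVP, in 285 pairs, the order holds at B3LYP-D3(BJ)/def2-TZVP in 253, turns in none and is too close to call in 32; this pair is among those counted.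

Where a further pair of the class comes in, the gap at B3LYP-D3(BJ)/def2-TZVP is estimated as the gap at B3LYP-D3(BJ)/def2-SVP, plus or minus 0.8 kcal/mol in eight cases of ten; a barrier by itself moves by 4.9 kcal/mol in the median, at least twice as far as a gap (0.4 kcal/mol); the 0.8 kcal/mol comes from the spread of the gaps' moves and says nothing of the error of either level.

Here the gap moves by 0.8 kcal/mol, which is within the allowance of 0.8 kcal/mol; the order of the two holds, with the acetyl member the lower at B3LYP-D3(BJ)/def2-SVP as at B3LYP-D3(BJ)/def2-TZVP.

How often such an estimate holds was counted on some computed cases of the class; for further cases it may hold less often.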